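How do I think through the step `CCC(=O)C[C@@:5]1([Cl:7])[N:6]=[N:2]1>>CCC(=O)C[C:5][Cl:7].[N:6]#[N:2]`, from the drawing to the barrier?

Start with the bonds. C5-N6 and C5-N2 both break. N6-N2 stays in place and rises to a triple bond in the departing dinitrogen.

Now look at what surrounds those atoms. The reactant holds a three-membered ring. C5 bears Cl7 and a chain: a methylene group, then a carbonyl group, then an ethyl group. In the product, C5 keeps Cl7 and the methylene group.

The step drawn here, read from left to right, is a loss of dinitrogen from a diazirine to a carbene.

Two questions are open. How far have C5-N6 and C5-N2 each stretched at the saddle point? And what does the step cost?

Take the geometry. The path starts with C5-N6 measuring 1.45 Å at the reactant end of the path and C5-N2 measuring 1.45 Å. The saddle point shows 2.07 Å for C5-N6 and 1.77 Å for C5-N2 at the transition state.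

How far has each bond come toward its product value? A word on terms: the charges are IAO charges and the bond orders are of Wiberg's kind, in the IAO basis, at B3LYP-D3(BJ)/def2-SVP. The optimised structure has a bond order of 0.50 for C5-N6 at the transition state and a bond order of 0.62 for C5-N2. C5-N6 has covered 48% of the way to its product bond order, and C5-N2 has covered 35% of the way to its product bond order. The two breaking bonds have made 42% of their change in bond order on average. This is a central transition state.

What about the bond between the nitrogen atoms, drawn double in the reactant and triple in the product? And C5-Cl7, drawn single on both sides? The same structure has a bond order of 2.41 for N6-N2 at the transition state and a bond order of 1.15 for C5-Cl7.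

What motion carries the molecule across the saddle point? The computed structure has a single imaginary frequency of 498i cm-1, and of the stretching of the two breaking bonds in the imaginary mode, C5-N6 makes up 57%. The path has a single stage.

What about the charge on C5? The calculation places a charge of 0.15 e on C5 at the reactant end of the path, beside a charge of -0.07 e on C5 at the transition state.

Now the cost. Energies are given in electronic energy at ωB97M-V/def2-TZVP//B3LYP-D3(BJ)/def2-SVP in the gas phase, unless something else is named, and a barrier is counted from the reactant at its lowest located minimum. The climb comes out as a 35.6 kcal/mol barrier in electronic energy above the reactant at its lowest located minimum at ωB97M-V/def2-TZVP//B3LYP-D3(BJ)/def2-SVP in the gas phase.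

Where does the step end? It ends at a reaction energy of 7.6 kcal/mol in electronic energy between the separate, relaxed molecules of the two sides at ωB97M-V/def2-TZVP//B3LYP-D3(BJ)/def2-SVP in the gas phase.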